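Compare `C[C:11](C)=[CH2:2].N[O:9][CH3:4]>>C[C:11](C)([O:9]N)[CH2:2][CH3:4]`, the first reaction, with `C[C:7](O)=[O:6].C=[CH:1]C>>C=[C:1](C)[C:7](C)(O)[OH:6]`, the second reaction. How close do the barriers lie, in electronic energy and in free energy, for the addition of the oxygen-methyl bond of methoxyamine across the double bond of isobutene and for the addition of a carbon-hydrogen bond of propene across the carbon-oxygen double bond of acetic acid?

The first reaction starts from isobutene, `C[C:11](C)=[CH2:2]`, and methoxyamine, `N[O:9][CH3:4]`. In isobutene, C11 carries two methyl groups and is joined by a double bond to C2, a methylene end. In methoxyamine, O9 carries an amino group on one side and the methyl carbon C4 on the other. O9-C4 breaks. C4-C2 forms, and O9-C11 forms in the same step, while C11-C2 drops to a single bond. The methyl group has moved from oxygen to carbon, and the nitrogen-oxygen bond is drawn alike on both sides. The product is `C[C:11](C)([O:9]N)[CH2:2][CH3:4]`. In it, C2 and C4 make up an ethyl group, a group that stood in neither starting molecule. C11 now bears two methyl groups, this ethyl group and the oxygen O9, which still carries the amino group. The product has no carbon-carbon double bond.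

The second reaction starts from acetic acid, `C[C:7](O)=[O:6]`, and propene, `C=[CH:1]C`. In acetic acid, C7 carries a methyl group and a hydroxyl group and is joined by a double bond to O6. In propene, C1 is the central carbon: it carries a methyl group, a double bond to the methylene end, and the hydrogen H1. C1-H1 breaks. C7-C1 forms, and O6-H1 forms in the same step, while C7-O6 drops to a single bond. The hydrogen H1 has moved from carbon to oxygen. The product is `C=[C:1](C)[C:7](C)(O)[OH:6]`. In it, C7 bears a methyl group, two hydroxyl groups and the carbon C1, whose double bond to the methylene end is drawn on both sides of the reaction. One of the two hydroxyl groups comes unchanged from acetic acid; the other is new, built from O6 and H1.

Laid next to each other, the two drawings share a plan. In each reaction two bonds form and one breaks, one of the two new bonds joins carbon to carbon, and one double bond drops to a single bond. In each, the reacting atoms form a ring of four atoms at the saddle point. The two also part ways. The double bond that opens joins two carbons in the first reaction and a carbon to an oxygen in the second reaction. The travelling unit is a methyl group in the first reaction and a hydrogen in the second reaction, and it travels in opposite directions: from oxygen to carbon in the first reaction, from carbon to oxygen in the second reaction. Nitrogen appears in the first reaction alone, and a carbon-carbon double bond survives to the product in the second reaction alone. The hydrogens of the first reaction sit on the methyl groups, the methylene end and the amino group, and each keeps its atom from start to end. Those of the second reaction sit on the methyl groups, the methylene end, the hydroxyl group and the central carbon of propene, and the one on the central carbon changes its partner.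

Seen from the bonds that change, in the second reaction a hydrogen is among the atoms whose bonds form or break, in the first reaction none is; both start from two molecules and end as one; the two are paired because their electronic barriers lie within 5.0 kcal/mol, their heavy atoms within three, they share no molecule and are not of one class.

All barriers here stand at ωB97M-V/def2-TZVP on geometries from B3LYP-D3(BJ)/def2-SVP in the gas phase; each barrier is counted from the separated molecules. Temperature 298.15 K; zero-point and thermal terms from a frequency calculation at B3LYP-D3(BJ)/def2-SVP.

The barrier of the first reaction, kind by kind, in kcal/mol: 76.2 (electronic energy), 75.2 (with zero-point energy), 74.8 (enthalpy), 86.8 (free energy, harmonic, 1 atm), 85.1 (free energy, low modes after Grimme, 1 M). The second reaction's barrier in kcal/mol: electronic energy 77.0; with zero-point energy 74.5; enthalpy 74.0; free energy (harmonic, 1 atm) 86.4; free energy (low modes after Grimme, 1 M) 84.8.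

Moving the standard state from 1 atm to 1 M lowers both free-energy barriers by 1.9 kcal/mol at 298.15 K (RT ln 24.46): in each reaction two molecules become one saddle point. The low modes' treatment after Grimme moves the first reaction's barrier by about +0.2 and the second's by about +0.2 kcal/mol in the last step, apart from the standard state.

In electronic energy and in free energy (low modes after Grimme, 1 M) alike the two barriers lie within 1.0 kcal/mol of each other. Step by step, the first reaction's barrier less the second's changes by +1.5 with zero-point energy, by +0.1 on the way to enthalpy, by -0.4 on the way to free energy and by -0.1 kcal/mol in the last step: together +1.1 kcal/mol, from -0.8 kcal/mol in electronic energy to +0.3 kcal/mol in free energy (low modes after Grimme, 1 M); a plus raises the first reaction's barrier against the second's. Of the four steps zero-point energy moves the gap most; that step leads in 57 of every 100 pairs of this kind (a hydrogen at the changing bonds in one reaction alone; both from two molecules to one) chosen as this one is, computed alike, in which one step leads at all. Adding zero-point energy moves the second reaction's barrier by -2.5 and the first reaction's by -1.0 kcal/mol: the second reaction's step is the lower.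

In the second reaction C1-H1 breaks; it ties the hydrogen to the central carbon of propene, the carbon between the methylene end and the methyl group. The drawings show thirteen bonds to hydrogen at the start of the first reaction and ten at the start of the second. The first reaction has thirteen modes above 2,500 cm-1 in the two separate molecules and thirteen at the saddle point; the second has ten and nine; in both the first count equals the number of bonds to hydrogen atoms; the second reaction has one such mode fewer at its saddle point and one bond to hydrogen that breaks, C1-H1; the first reaction has none fewer and none that breaks. The first reaction's zero-point step has +0.5 from the modes above 2,500 cm-1 and -1.5 kcal/mol from all other modes together, the second's -4.7 and +2.2 kcal/mol: the part of the modes above 2,500 cm-1 is the lower in the second reaction. The zero-point step is the lower where a hydrogen is among the atoms whose bonds form or break, as in 67 of 100 pairs of this kind; here every pair of the kind is counted, whichever step leads, and only the two zero-point steps are compared. In the second reaction one stretch of a bond to hydrogen, a mode above 2,500 cm-1, is there in the two separate molecules and not at the saddle point: that of the bond that breaks; its zero-point energy comes off the barrier; the modes above 2,500 cm-1 put 5.2 kcal/mol between the two zero-point steps, and all other modes together close 3.7 kcal/mol of that gap again.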